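Notes to self, starting at the reactant end, where the two partners are still whole and lie next to each other as a complex. One partner is `C[C:6]#[N+:2][O-:3]`: a methyl group on C6, a triple bond drawn from C6 to N2, then O3 carrying the formal negative charge while N2 carries the positive one. The other partner is `COC(=O)[C:7](Br)=[CH2:1]`: a double bond between C7 and C1, where C7 bears both the bromine and the methyl ester group and C1 is a plain methylene end. The product is `COC(=O)[C@:7]1(Br)[C:6](C)=[N:2][O:3][CH2:1]1`, a ring of five atoms as drawn, running C7, C6, N2, O3, C1.

Reading the change off the drawings: C6-C7 forms and O3-C1 forms. C6-N2 drops to a double bond and C7-C1 drops to a single bond. The oxygen ends up on the methylene carbon, and the carbon of the first partner ends up on the carbon that holds bromine and ester. At the saddle point the reacting atoms form a ring of five atoms, and the calculation labels the ester carbonyl group s-cis to the reacting C7-C1 double bond.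

Questions to carry along the path. Where in the stretch of bond change does the transition state lie? How high is the climb? Do the two new bonds change one after the other, or as a pair? Is there any stop on the way?

Conventions, so I do not mix things up when I reread this: barriers are counted from the complex of the two partners; unless something else is named they are given in electronic energy, in the gas phase, at B3LYP-D3(BJ)/def2-SVP. Also, the bond orders are of Wiberg's kind, in the IAO basis and the charges are IAO charges.

Now walk the path. The thing to look at near the start of the stretch is the pair of gaps that have to close, carbon to carbon and oxygen to carbon. In the calculation, 4% into the stretch of the path in which the bonds change, the electronic energy at B3LYP-D3(BJ)/def2-SVP in the gas phase stands at 6.7 kcal/mol above the complex of the two partners; C6-C7 is 2.64 Å long (bond order 0.04), O3-C1 is 2.40 Å long (0.09).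

Next thing to find is the top. On the location, the transition state lies at 38% of the stretch of the path in which the bonds change. Looking at the same two gaps there, 38% into the stretch of the path in which the bonds change, the electronic energy at B3LYP-D3(BJ)/def2-SVP in the gas phase stands at 14.8 kcal/mol above the complex of the two partners; C6-C7 is 2.25 Å long (bond order 0.27), O3-C1 is 2.11 Å long (0.33). By the computed progress of the bonds, judged by how far the bond changes have come, the transition state is early.

The height of the climb comes out as a barrier in electronic energy above the complex of the two partners at B3LYP-D3(BJ)/def2-SVP in the gas phase that comes to 14.8 kcal/mol. A single-point check on the same geometry yields a barrier in electronic energy above the complex of the two partners at ωB97M-V/def2-TZVP//B3LYP-D3(BJ)/def2-SVP in the gas phase that comes to 16.5 kcal/mol.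

Then the question of a stop on the way: the path has a single stage.

Past the top, what to watch is where each new bond reaches its midpoint. For the carbon-carbon contact, C6-C7 is half changed at 55% of the stretch of the path in which the bonds change. For the oxygen-carbon contact, O3-C1 is half changed at 51% of that stretch.

Now the product end, looking at the two ring-closing bonds and at the energy once the ring is there. Here 96% into the stretch of the path in which the bonds change, the electronic energy at B3LYP-D3(BJ)/def2-SVP in the gas phase stands at 27.1 kcal/mol below the complex of the two partners; C6-C7 is 1.60 Å long (bond order 0.92), O3-C1 is 1.55 Å long (0.88).

That leaves the question of sequence for the two new bonds, and the computed answer is that along the path O3-C1 and C6-C7 change together.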